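Which bonds have to be made and which broken when this molecule gives up dihydrogen: `N#Cc1ccc([C:3]2=[CH:4][CH2:8]O[CH2:5]2)cc1>>N#Cc1ccc(-[c:3]2[cH:4][cH:8]o[cH:5]2)cc1.[H][H]`?

Two bonds have to be broken, H8-C8 and C5-H5, and one has to be made, H8-H5. As drawn, from left to right, this step is a loss of dihydrogen from a five-membered ring (a 1,4-elimination across the ring).

Let us go through the reactant, `N#Cc1ccc([C:3]2=[CH:4][CH2:8]O[CH2:5]2)cc1`, one atom at a time. Its five-membered ring holds four carbons and one oxygen. Read around the ring, the carbons run C8, C4, C3, C5, and the oxygen joins the two ends of that chain, being bonded to both C5 and C8. The one double bond drawn in this ring is C4-C3.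

Now look at what each ring carbon carries. C5 and C8 are methylene carbons with two hydrogens each. One hydrogen on each carbon is named here after that carbon, H8 on C8 and H5 on C5, and these two are the reacting hydrogens. The other hydrogen on each of these carbons stays in place. C4 carries one hydrogen. C3 carries no hydrogen; its substituent is a benzene ring with a cyano group para to the ring bond. Neither the benzene ring nor the cyano group has a bond on the list of changes.

The carbon framework of the five-membered ring changes as well. C8-C4 rises to a double bond, C3-C5 rises to a double bond, and C4-C3 drops to a single bond. The new ring in `N#Cc1ccc(-[c:3]2[cH:4][cH:8]o[cH:5]2)cc1` is a furan with these two double bonds, and C5, C4 and C8 each bear one hydrogen. H8 and H5 are now bonded to each other in the second product, `[H][H]`.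

B3LYP-D3(BJ)/def2-SVP for energies, geometries and harmonic frequencies alike, an ideal gas at 298.15 K and 1 atm; in this class one molecule passes through the saddle point, and barriers count from the reactant at its lowest located minimum. From electronic to Gibbs free energy a barrier adds three changes: zero-point energy, thermal enthalpy, and entropy times minus the temperature. A correction of -3.7 kcal/mol leads from 51.2 kcal/mol in electronic energy to 47.5 kcal/mol in free energy. In the 159 reactions counted for this class the median correction is -4.1 kcal/mol, four in five from -4.8 kcal/mol to -3.7 kcal/mol; here it lies at the upper end of that range. Among these reactions a correction of -4.1 kcal/mol brought the electronic barrier to the one in free energy, within a margin of 0.7 kcal/mol, in at least four cases in five. What the median correction gives here, 47.1 kcal/mol, misses the computed 47.5 kcal/mol by 0.4 kcal/mol: inside the margin.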